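`[Pd:3]([C@H:4]([CH2:6]c1c(cc2n(Cc3ccc(cc3)Cl)c(nc2c1)CC(F)(F)F)Cl)C(=O)OC)([Br:5])<-[P:1](C(C)(C)C)(c1ccccc1-c1ccccc1)C(C)(C)C`

The phosphine on Pd3, the bromide Br5, the methyl ester on C4 and the chlorinated benzimidazole on C6, with its chlorobenzyl and trifluoroethyl arms, stay in place on both sides of this step: `[Pd:3]([C@H:4]([CH2:6]c1c(cc2n(Cc3ccc(cc3)Cl)c(nc2c1)CC(F)(F)F)Cl)C(=O)OC)([Br:5])<-[P:1](C(C)(C)C)(c1ccccc1-c1ccccc1)C(C)(C)C>>[PdH:3]<-1(<-[CH:6](c2c(cc3c(nc(n3Cc3ccc(Cl)cc3)CC(F)(F)F)c2)Cl)=[CH:4]1C(=O)OC)(<-[P:1](C(C)(C)C)(c1ccccc1-c1ccccc1)C(C)(C)C)[Br:5]`. The step is the loss of a beta hydrogen from a palladium alkyl to the metal. We mark the two chain carbons on the board. C4 carries Pd3, the ester and its own hydrogen, and it is drawn as a stereocentre; C6 carries the aryl ring, H6 and one further hydrogen. At the start Pd3 holds a biphenylyl di-tert-butylphosphine and bromide. OrbMol v2 (a neural network potential) gave both geometries and energies. By the drawing, Pd3-H6 forms, and C6-H6 breaks; C6 joins Pd3 as part of the bound alkene.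

The drawing leaves us three questions. Does H6 touch the metal before the step begins? It is not drawn, but at the start H6 and C6 are already held by Pd3, an agostic contact. Which group faces which across Pd3? At the start C4 stands across Pd3 from P1, at the end the former H6 from Br5, and no rearranged form was computed. Which way do the ester and the aryl ring point on the new alkene? The bound alkene ends with its two groups on opposite sides of the double bond.

Now we walk through the three points, following the moving atom first. How far has H6 travelled from C6, and how firmly does Pd3 have it? In the starting form C6-H6 is 1.17 Å, at the top of the barrier 1.70 Å. At the top of the barrier Pd3-H6 is 1.55 Å, in the final form 1.52 Å. What do the two chain carbons do as H6 leaves? Pd3-C6 is 2.37 Å in the starting form and 2.28 Å at the top of the barrier. Pd3-C4 is 2.03 Å in the starting form, 2.14 Å at the top of the barrier and 2.34 Å in the final form. At the top of the barrier C4-C6 reads 1.40 Å; it is 1.48 Å in the starting form and 1.36 Å in the final form. And what do the two spectator ligands do meanwhile? In the starting form Pd3-P1 is 2.42 Å, at the top of the barrier 2.34 Å, in the final form 2.29 Å. Pd3-Br5 is 2.52 Å at the top of the barrier, against 2.46 Å in the starting form and 2.56 Å in the final form.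

OrbMol v2 approximates ωB97M-V/def2-TZVPD; a small network trained at that level on similar steps corrected its electronic energies. With the shapes on the board, we turn to the energies. Barriers start from the starting minimum, as gas-phase electronic energy, unless noted. We read a 5.7 kcal/mol barrier in electronic energy. The barrier is that of a single initial conformer. Beside it we write 5.4 kcal/mol as the free energy of activation at 298 K and one atmosphere (low modes treated after Grimme). Thermal terms come from the uncorrected potential. The end lies 3.0 kcal/mol above the start in electronic energy. In free energy at 298 K, the end minus the start is 3.1 kcal/mol. In one direction, forward or back, the barrier is near the error of the method. Zero-point energy is not part of the electronic energies, while a hydrogen moves in this step.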